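Start at the reactant end of the path, where every bond still stands as drawn on the left of this reaction: `O=C1C=CC(=O)[CH:2]=[C:8]1Cl.FC(F)(F)[C:3](=[O:5])[O:6][OH:10]>>O=C1C=CC(=O)[C@H:2]2[C@:8]1(Cl)[O:10]2.FC(F)(F)[C:3]([OH:5])=[O:6]`. The step drawn here, read from left to right, is an epoxidation of an alkene by a peracid (the Prilezhaev reaction).

On the left there are two molecules. The alkene partner, `O=C1C=CC(=O)C(Cl)=C1`, is a benzoquinone with one chlorine on its six-membered ring: two ring carbonyl groups, with a ring double bond between them on either side. The peracid, `[O:5]=[C:3]([O:6][OH:10])C(F)(F)F`, is trifluoroperacetic acid. C3 carries the trifluoromethyl group, O5 as its carbonyl oxygen, and O6 as the inner oxygen of the peroxide unit; O6 is bonded to O10, and O10 carries H10.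

Only one of the two ring double bonds reacts, the labelled C8-C2. C8 bears the chlorine and C2 bears a hydrogen. Each of the two is also bonded to a ring carbonyl carbon, which puts a carbonyl group next to both ends of this alkene. The other ring double bond, between two unlabelled carbons that each bear a hydrogen, is drawn the same on both sides, and so are the two ring carbonyl groups.

What has to change? O10 is the oxygen that travels: it leaves O6 and ends up on both alkene carbons. O10-O6 breaks, C8-O10 forms and C2-O10 forms, and C8-C2 drops to a single bond. H10 moves as well: O10-H10 breaks and H10-O5 forms, on the oxygen that began as the carbonyl oxygen of the peracid. The two carbon-oxygen bonds at C3 swap roles in the same step: C3-O5 drops to a single bond and O6-C3 rises to a double bond. That makes three bonds that form, two that break and three further bonds that change order, all in one step as drawn.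

On the right stands the epoxide `O=C1C=CC(=O)[C@@:8]2(Cl)[O:10][C@@H:2]12`. The six-membered ring is still there, and a three-membered ring of two carbons and one oxygen now shares a bond with it. C8 keeps its chlorine and C2 its hydrogen, and each now carries O10 as well. The other product, `[O:6]=[C:3]([OH:5])C(F)(F)F`, is trifluoroacetic acid, with O6 as its carbonyl oxygen, O5 holding the former H10, and the trifluoromethyl group still on C3.

Energies are electronic, at B3LYP-D3(BJ)/def2-SVP in the gas phase, counted from the complex of the two partners; how far a bond has come means the share made of its change in Wiberg bond order between the path's two ends. The step has a barrier of 22.4 kcal/mol and a reaction energy of -46.9 kcal/mol. The saddle point has C8-O10 at 2.20 Å (bond order 0.22), C2-O10 at 1.90 Å (bond order 0.41), H10-O5 at 1.63 Å (bond order 0.15), O10-H10 at 1.02 Å (bond order 0.70) and O10-O6 at 1.87 Å (bond order 0.47). 30%: so far, on the mean, the several forming and breaking bonds have come at the saddle point; over 120 steps of the class, computed alike, the median is 28%, and the middle eight tenths run from 23% to 32%: this step lies inside that span. These steps split at their median reaction energy, -52.6 kcal/mol: the more downhill half has its saddle points at a median of 27%, the other half at 29%: in this class the bonds have come less far at the saddle points of the more downhill steps; this step is of the less downhill half. Three classes computed alike, in the order of their median reaction energies, each with that median and with the median of how far the bonds have come at its saddle points: this step's class, 120 steps: -52.6 kcal/mol, 28%; a Claisen-type [3,3]-sigmatropic rearrangement of an allyl vinyl or allyl aryl ether, sulfide or amine, 2,117 steps: -16.3 kcal/mol, 44%; an electrocyclic ring opening of a cyclobutene, 210 steps: -9.5 kcal/mol, 45%. A next step of this step's class has 5 points to allow for around the class's median: eight of ten or more of its steps keep within that; less far the more downhill that next step is.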